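`C[N:7](C)Cc1c(F)c(F)c(F)c(F)c1F.C#C[CH2:8][Br:1]`

I have two bonds to deal with: N7-C8 has to form and C8-Br1 has to break, in `C[N:7](C)Cc1c(F)c(F)c(F)c(F)c1F.C#C[CH2:8][Br:1]>>C#C[CH2:8][N+:7](C)(C)Cc1c(F)c(F)c(F)c(F)c1F.[Br-:1]`. As drawn, from left to right, this step is a Menshutkin reaction (an amine with an alkyl halide). I read the molecules one at a time. In `C[N:7](C)Cc1c(F)c(F)c(F)c(F)c1F`, N7 has three carbon neighbours: two methyl groups and a methylene carbon that ties it to the ring. The ring holds six carbon atoms, and five of them carry fluorine. In `C#C[CH2:8][Br:1]`, C8 is a methylene carbon with two neighbours other than hydrogen: Br1 and one end of the alkyne. Now I check the other side. In `C#C[CH2:8][N+:7](C)(C)Cc1c(F)c(F)c(F)c(F)c1F`, N7 has four carbon neighbours and a formal positive charge, and C8 is the new one. Br1 stands alone as `[Br-:1]`, with a formal negative charge. The charges balance: two neutral molecules on the left, one cation and one anion on the right. The two methyl groups, the ring with its five fluorine atoms and the triple bond are the same on both sides. So the change is confined to C8, where N7 comes in and Br1 goes out.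

The structures have taken me as far as they can. Now I need energies and bond orders. The level is B3LYP-D3(BJ)/ma-def2-SVP (with p functions on hydrogen) in a conductor-like polarizable continuum model of acetonitrile and the energies are given in electronic energy, unless something else is named; a barrier is counted from the complex of the two partners; the geometries were optimised in that medium too. Bond orders are Wiberg bond orders in the IAO basis.

I fix my eye on N7, C8 and Br1. 3% into the stretch of the path in which the bonds change, the electronic energy at B3LYP-D3(BJ)/ma-def2-SVP (with p functions on hydrogen) in a conductor-like polarizable continuum model of acetonitrile stands at 2.0 kcal/mol above the complex of the two partners; N7-C8 is 2.66 Å long (bond order 0.05), C8-Br1 is 2.12 Å long (0.83).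

Where does the transition state lie? The transition state lies at 39% of the stretch of the path in which the bonds change. What do N7-C8 and C8-Br1 look like at that place? 39% into the stretch of the path in which the bonds change, the electronic energy at B3LYP-D3(BJ)/ma-def2-SVP (with p functions on hydrogen) in a conductor-like polarizable continuum model of acetonitrile stands at 7.0 kcal/mol above the complex of the two partners; N7-C8 is 2.31 Å long (bond order 0.26), C8-Br1 is 2.46 Å long (0.49). How far have the two bonds changed there, counted in bond order? The two forming and breaking bonds have made 37% of their change in bond order at the transition state, on average: by that measure (under 40% early, over 60% late) it is early; where it lies on the way, in per cent of the stretch, is another measure.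

How high is the barrier? The climb to that saddle point comes out as a barrier in electronic energy above the complex of the two partners at B3LYP-D3(BJ)/ma-def2-SVP (with p functions on hydrogen) in a conductor-like polarizable continuum model of acetonitrile that comes to 7.0 kcal/mol. Right beside it stands a barrier in electronic energy above the complex of the two partners at ωB97M-V/def2-TZVP//B3LYP-D3(BJ)/ma-def2-SVP (with p functions on hydrogen) in a conductor-like polarizable continuum model of acetonitrile that comes to 13.7 kcal/mol. The path runs in one stage.

I go on along the path and come back to N7, C8 and Br1. 73% into the stretch of the path in which the bonds change, the electronic energy at B3LYP-D3(BJ)/ma-def2-SVP (with p functions on hydrogen) in a conductor-like polarizable continuum model of acetonitrile stands at 0.7 kcal/mol below the complex of the two partners; N7-C8 is 1.94 Å long (bond order 0.61), C8-Br1 is 2.78 Å long (0.15). At 73% of that stretch the path is not yet at its end: the energy there lies 22.9 kcal/mol above the minimum at the product end of the path. The calculation gives a reaction energy in electronic energy between the minima at the two ends of the path at B3LYP-D3(BJ)/ma-def2-SVP (with p functions on hydrogen) in a conductor-like polarizable continuum model of acetonitrile that comes to -23.6 kcal/mol.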